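Which bonds have to be made and broken when `CO[C:6]1=[C:8](Br)[C@@H:3]2CC[C@H:2]1[C:7]2=[O:1]>>CO[C:6]1=[CH:2]CC[CH:3]=[C:8]1Br.[C-:7]#[O+:1]` takes place?

As drawn, from left to right, this step is a cheletropic loss of carbon monoxide from a cyclic ketone to a diene.

Two bonds break, C3-C7 and C2-C7, and no new bond joins atoms that were apart. The reactant is a bicyclic ketone. Its carbonyl carbon C7 forms a one-atom bridge between C2 and C3, and O1 is double-bonded to C7. C2 and C3 each carry one hydrogen, and each is also bonded to one end of a bridge of two methylene groups. The third bridge between them runs through C6 and C8, which share a double bond; C6 bears a methoxy group and C8 a bromine atom. On the product side, C3-C8 rises to a double bond, C6-C2 rises to a double bond, and C8-C6 drops to a single bond. The organic product is a six-membered ring whose two double bonds flank C8-C6. The other product is carbon monoxide, with C7-O1 drawn as a triple bond, a formal negative charge on C7 and a formal positive charge on O1.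

A solvent model enters by single points alone, on the geometries optimised in the gas phase; a barrier is counted from the reactant at its lowest located minimum; one level serves throughout, B3LYP-D3(BJ)/def2-SVP, and the energies are electronic.

For this step a barrier of 34.9 kcal/mol in the gas phase stands beside one of 35.0 kcal/mol in a conductor-like polarizable continuum model of toluene, and the shift is +0.1 kcal/mol.

Looking at all 453 counted steps of this class, eight of ten shifts lie from +0.6 kcal/mol to +1.4 kcal/mol, around a median of +1.1 kcal/mol; this step, itself counted, lies below that span.

With a further step of the class in view, its barrier in the gas phase plus 1.1 kcal/mol stands for the one in the conductor-like model of toluene, the margin being 0.5 kcal/mol, the farthest that the span runs from its median; the margin takes up the spread of the shift: how near a continuum model comes to a real solvent is another matter.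

Worked through for this step, 34.9 kcal/mol plus 1.1 kcal/mol equals 36.0 kcal/mol; computed in the conductor-like model of toluene, the barrier is 35.0 kcal/mol, and that leaves 1.0 kcal/mol, outside the margin; had nothing been added, only 0.1 kcal/mol would lie between the two: this step is served better without the rule.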